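Next to the triple bond of `CC(C)(c1c(F)c(F)c(F)c(F)c1F)[C:2]#[CH:9]` stands a carbon that carries two methyl groups and a pentafluorophenyl ring. That carbon is bonded to C2, the inner alkyne carbon, while C9, the terminal alkyne carbon, carries one hydrogen. Two of the ring's fluorines stand on the ring carbons on either side of the point of attachment. The other reactant, `C[S:4][OH:7]`, is the sulfenic acid: S4 carries a methyl group and is bonded to O7, and O7 carries H7. On the product side stands `CC(C)(c1c(F)c(F)c(F)c(F)c1F)[C:2](=[CH2:9])[S@@:4](C)=[O:7]`. The step drawn here, read from left to right, is a syn addition of a sulfenic acid to an alkyne over five centres, giving the vinyl sulfoxide.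

Two bonds are new on the product side, C9-H7 and C2-S4, and one is gone, O7-H7. H7 passes from O7 to C9, the terminal carbon, which carries two hydrogens in the product and has become a methylene end. The sulfur joins the inner carbon, so C2 carries S4 and the carbon with the two methyl groups side by side. C9-C2 is drawn triple in the alkyne and double in the product. Each of these two carbons starts with two neighbours and ends with three. O7 has lost its hydrogen and is drawn with a double bond to S4, where the acid has a single one. S4 ends with three neighbours, the methyl carbon, O7 and C2, and the product is drawn with a defined configuration at this sulfur.

All energies are electronic energies in the gas phase; the two levels differ in how the energy is computed, not in the structures: the geometries are those of B3LYP-D3(BJ)/def2-SVP; a reaction energy is the difference between the separate, relaxed molecules of the two sides. From M06-2X/def2-TZVP to ωB97M-V/def2-TZVP this step's reaction energy goes from -27.4 kcal/mol to -30.6 kcal/mol, a shift of -3.2 kcal/mol. In this class, with 289 steps counted, the shift has its median at -2.9 kcal/mol; -3.4 kcal/mol to -2.6 kcal/mol holds eight of ten; this step is among those counted and lies inside that span. Given a further step of the class, the reaction energy at ωB97M-V/def2-TZVP is estimated as the one at M06-2X/def2-TZVP less 2.9 kcal/mol, with a margin of 0.5 kcal/mol, as far as that span reaches from the median; the margin tells how well the one level can stand in for the other in this class, not how accurate either is. Worked on this step, -27.4 kcal/mol less 2.9 kcal/mol makes -30.3 kcal/mol; the value computed at ωB97M-V/def2-TZVP is -30.6 kcal/mol, a gap of 0.3 kcal/mol, inside the margin.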